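The bonds that have to be made and broken are read from the labelled structures: `CC(=O)c1ccc([C:8]#[N+:4][N-:9][C:7](C)=[O:5])cc1>>CC(=O)c1ccc(-[c:8]2[o:5][c:7](C)[n:9][n:4]2)cc1`. The step drawn here, read from left to right, is a ring closure of an N-acyl nitrile imine to a 1,3,4-oxadiazole. One bond is made, C8-O5, and no bond is lost altogether; three others, N9-C7, C8-N4 and C7-O5, change their order. The reactant is a single open-chain molecule, and its reacting atoms form a chain of five in the sequence C8, N4, N9, C7, O5. At one end of this chain, C8 is triply bonded to N4 and singly bonded to a benzene ring. N4 carries a formal positive charge and is singly bonded to N9, which carries a formal negative charge, so the molecule as a whole is neutral. N9 is singly bonded to C7, the carbonyl carbon of an acyl group. C7 bears a methyl group and is doubly bonded to O5, the atom at the other end of the chain. The benzene ring bears an acetyl group para to C8. The carbonyl group of this acetyl group and the methyl group on C7 stand outside the list of changing bonds, and no hydrogen atom moves. In the drawn structures, C8-O5 joins the two ends of the chain. C8-N4 goes from a triple to a double bond, C7-O5 drops to a single bond, and N9-C7 rises to a double bond. The bond between the two nitrogen atoms is single on both sides of the drawing. The product has a new five-membered oxadiazole ring, in which O5 is bonded to both C7 and C8 and the two nitrogen atoms are neighbours. C8 now bears the benzene ring, C7 bears the methyl group, and neither N4 nor N9 carries a formal charge.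

In this class one molecule passes through the saddle point; level, geometries and harmonic frequencies: B3LYP-D3(BJ)/def2-SVP; an ideal gas, 298.15 K, 1 atm; barriers count from the reactant at its lowest located minimum. Added here are the changes in zero-point energy and thermal enthalpy and the entropy term, which is minus the temperature times the change in entropy. This reaction's barrier: 6.0 kcal/mol in electronic energy, 7.2 kcal/mol in free energy; the correction is +1.2 kcal/mol. By itself the entropy term is +2.2 kcal/mol: on one molecule's way to the saddle point, translation and nearly all rotation stay as they were. In the 97 reactions counted for this class the median correction is +0.8 kcal/mol, four in five from +0.4 kcal/mol to +1.4 kcal/mol; here it lies inside that range. For a further reaction of the class: its electronic barrier plus 0.8 kcal/mol, margin 0.6 kcal/mol: enough in at least four of five counted reactions. This reaction's own sum, 6.8 kcal/mol, misses the computed 7.2 kcal/mol by 0.4 kcal/mol: inside the margin.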